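`O=[C:8]1[CH2:3][C@@H:6](Cl)[CH2:9]1`

Chlorine on C6, a carbonyl group at C8, methylene groups at C3 and C9: `O=[C:8]1[CH2:3][C@@H:6](Cl)[CH2:9]1>>O=[C:8]=[CH2:3].Cl[CH:6]=[CH2:9]`. As drawn, from left to right, this step is a [2+2] cycloreversion of a cyclobutanone to a ketene and an alkene. The reactant `O=[C:8]1[CH2:3][CH:6](Cl)[CH2:9]1` is a four-membered carbon ring running C8, C3, C6, C9 and back to C8, with C6 holding one hydrogen beside its chlorine and the carbonyl oxygen double-bonded to C8. C3-C6 and C9-C8 break, which opens the ring into two molecules. In the ketene `[CH2:3]=[C:8]=O`, C3-C8 rises to a double bond: C8 now bears the oxygen and C3, and C3 bears two hydrogens. In the alkene `[CH2:9]=[CH:6]Cl`, C6-C9 rises to a double bond, leaving C6 with the chlorine and one hydrogen and C9 with two hydrogens. Geometries from B3LYP-D3(BJ)/def2-SVP; on them electronic energies in the gas phase, barriers from the reactant at its lowest located minimum. At B3LYP/def2-SVP this step's barrier is 52.1 kcal/mol, at B3LYP-D3(BJ)/def2-SVP 51.4 kcal/mol: a move by -0.7 kcal/mol. The 44 steps of its class computed alike show -0.8 kcal/mol in the median for that change, eight of ten between -1.3 kcal/mol and -0.3 kcal/mol: this step lies inside that span. For a next step computed alike expect the barrier at B3LYP-D3(BJ)/def2-SVP within 0.5 kcal/mol of its barrier at B3LYP/def2-SVP plus the class's median: eight of ten or more of the counted steps lay inside. This step itself: 52.1 kcal/mol at B3LYP/def2-SVP against 51.4 kcal/mol at B3LYP-D3(BJ)/def2-SVP, 0.7 kcal/mol apart; with the median added 51.3 kcal/mol, 0.1 kcal/mol apart: within the allowance. This step belongs to the 44 steps counted.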